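In `[C@@H:9]1(CC(O[C@@H](CC[C@H]2C[C@@H]3[C@H](CCCC3)CC2)[CH2:7]1)=O)[O:1][C:4](=[O:6])C>>[C:4]([OH:6])(C)=[O:1].C1C[C@H]2[C@H](CC1)CC[C@H](C2)CC[C@H]1[CH:7]=[CH:9]CC(O1)=O`, O6-H7 has to form, while O1-C9 and C7-H7 have to break. This is a loss of acetic acid from an acetate. The drawn structures also show C4-O6 dropping to a single bond, C4-O1 rising to a double bond and C9-C7 rising to a double bond.

The reactant holds a six-membered ring that contains an ester group of its own. C9 and C7 are neighbouring members of that ring. C9 carries O1 and one hydrogen, and its other ring neighbour is a methylene group next to the ring carbonyl. C7 carries H7 and a second hydrogen, and its other ring neighbour is the carbon that bears the ring oxygen and a two-carbon chain. That chain ends in a fused pair of saturated six-membered rings. O1 also joins C9 to C4, which bears O6 and a methyl group. The hydrogen lost by C7 is bonded to O6 in the acetic acid drawn on the right, and O6 belongs to the same acetate group that parts from C9.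

What are the reference lengths for the three bonds that form or break? The calculation places O1-C9 at 1.45 Å at the start of the path and C7-H7 at 1.09 Å at the reactant end. The bond that forms has as its reference O6-H7 at 0.97 Å in the path's last minimum.

How long are these bonds at the saddle point? The optimised saddle point has lengths of 1.29 Å for O6-H7 and 2.00 Å for O1-C9 and 1.33 Å for C7-H7 in the transition structure.

How much bonding do those distances carry? Here, Wiberg bond orders were taken from GFN2-xTB. The three bonds carry a bond order of 0.38 for O6-H7 at the saddle point, a bond order of 0.31 for O1-C9 and a bond order of 0.44 for C7-H7. Within the acetate group stand a bond order of 1.41 for C4-O6 and a bond order of 1.49 for C4-O1. In the ring there is a bond order of 1.37 for C9-C7.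

What is the barrier, and where does the step come out? A word on the energies: counting starts at the path's first minimum, with gas-phase electronic energy. The structures and energies were computed with OrbMol v2, which is a neural network potential. The potential approximates ωB97M-V in def2-TZVPD. A small network taught on like steps at the potential's target DFT level adjusted the electronic energies and left the geometries unchanged. For this step the calculation gives a barrier that comes to 48.1 kcal/mol. The balance of the step is a reaction energy of 8.1 kcal/mol from the first minimum to the last, the products staying together as one complex. The barrier rests on one starting conformer. The electronic energies hold no zero-point energy, while a hydrogen moves in this step.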